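`Fc1cc(F)cc(/[CH:7]=[CH:9]\[CH2:8][O:2][C:4]#[N:1])c1>>Fc1cc(F)cc([C@@H:7]([N:1]=[C:4]=[O:2])[CH:9]=[CH2:8])c1`

`CC(C)O/[CH:7]=[CH:9]\[CH2:8][O:2][C:4]#[N:1]>>CC(C)O[C@@H:7]([CH:9]=[CH2:8])[N:1]=[C:4]=[O:2]`

One class holds both reactions shown: taken from left to right as drawn, either one is a [3,3]-sigmatropic rearrangement of an allylic cyanate or thiocyanate to an isocyanate or isothiocyanate.

The single change between the two reactions is the group on C7: a 3,5-difluorophenyl ring, attached through a ring carbon, in the 3,5-difluorophenyl member, and an isopropoxy group, attached through its oxygen atom, in the isopropoxy member. On the left-hand side of both members stands a cyanate: C8 carries O2, O2 carries C4, and C4 ends in N1 through a triple bond, while C9 links C8 to C7 and a double bond joins C9 and C7. On the right-hand side stands an isocyanate whose nitrogen N1 is attached to C7. The new bond is N1-C7, and O2-C8 is lost. C9-C7 drops to a single bond, and C8-C9 rises to a double bond with a terminal methylene end at C8. C4-O2 rises to a double bond, and N1-C4 is triple on the left-hand side and double on the right-hand side. The changed group sits on C7 on both sides, directly on an atom whose bonds change: an alkene carbon on the left-hand side, and on the right-hand side a saturated carbon bearing N1, C9, the group and one hydrogen.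

Only the medium changes; the reaction energies stay electronic and at B3LYP-D3(BJ)/def2-SVP; in the solvent model no structure is relaxed again: reactants and products stand as optimised in the gas phase; a reaction energy is, for both members, the difference between the reactant and the product, each at its lowest located minimum, left-hand side subtracted from right-hand side; two reaction energies within 1.0 kcal/mol of each other are too close to call; otherwise the more negative one is named as the lower.

For the reaction energy in the gas phase the calculation returns -28.0 kcal/mol for the 3,5-difluorophenyl member and -25.0 kcal/mol for the isopropoxy member; the 3,5-difluorophenyl member's reaction energy is the lower of the two, by 3.0 kcal/mol.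

Taken in a conductor-like polarizable continuum model of acetonitrile, the reaction energy is -24.8 kcal/mol in the 3,5-difluorophenyl member's case and -21.7 kcal/mol in the isopropoxy member's; the 3,5-difluorophenyl member's reaction energy is the lower of the two, by 3.1 kcal/mol.

The difference, the isopropoxy member's reaction energy less the 3,5-difluorophenyl member's, is what a formal exchange would cost or give: the isopropoxy member's reaction forwards together with the 3,5-difluorophenyl member's backwards.

As the medium changes, the 3,5-difluorophenyl member's reaction energy shifts by +3.2 kcal/mol, the isopropoxy member's by +3.3 kcal/mol; the difference was +3.0 kcal/mol and becomes +3.1 kcal/mol: a change of 0.1 kcal/mol.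

The count for this class covers 205 pairs built from 147 reactions: a reaction energy shifts by 2.8 kcal/mol in the median, a difference by 0.5 kcal/mol (sizes only); eight in ten differences change by 1.0 kcal/mol at most; of 151 pairs with a lower member in the gas phase, that member is still the lower in the conductor-like model of acetonitrile in 136, the other one in none, and the call is too close in 15; this pair is part of that count.

For one more pair from the class, take the difference as it stands in the gas phase and use that value in the conductor-like model of acetonitrile: eight pairs out of ten stay within 1.0 kcal/mol; the ranking is kept in 136 of 151 ranked pairs; one reaction energy alone shifts by 2.8 kcal/mol in the median, at least double the 0.5 kcal/mol of a difference; agreement between the two settings is counted; the accuracy of the continuum model is a separate matter.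

This pair's own difference changes by 0.1 kcal/mol between the two settings, within the rule's 1.0 kcal/mol; the ranking is the same both times: the 3,5-difluorophenyl member lies lower in the gas phase and in the conductor-like model of acetonitrile.

How often such an estimate holds was counted on some computed cases of the class; for further cases it may hold less often.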